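In the substrate `Cc1cccc(Oc2c([CH:4]=[O:7])c(C)nn2-c2ccccc2)c1`, the aldehyde carbon C4 carries one hydrogen and the oxygen O7, and it is attached to a pyrazole ring carbon. That ring carbon lies between a ring carbon with a methyl group and a ring carbon with a methylphenoxy group. In the tetramethylimidazolylidene `CC1=C(C)N(C)[C:9]N1C`, the carbene carbon C9 lies between two nitrogen atoms, each bearing a methyl group, and the remaining two methyl groups sit on the ring carbons opposite C9. The methanol `CO` stands beside these two molecules. The right side shows `Cc1cccc(Oc2c([C@H:4]([O-:7])[c:9]3n(C)c(C)c(C)[n+]3C)c(C)nn2-c2ccccc2)c1` next to `CO`. The drawing shows an addition of an N-heterocyclic carbene to an aldehyde, with methanol beside the oxygen. C4-C9 forms, and C4-O7 turns into a single bond. In the product, O7 bears a formal negative charge and the ring holding C9 bears a formal positive charge.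

The forecaster reasoned that the four methyl groups push electron density into the carbene ring, which should favour a low intrinsic barrier. It reasoned that the aldehyde should be less reactive than a simple aryl aldehyde, since the pyrazole ring and the aryloxy oxygen would donate electron density. Charge separation should be costly in the gas phase, and the methanol should offer some help at O7 as negative charge builds. The forecaster weighed these effects against one another to estimate the barrier. The forecaster judged that the forming bond should be stretched at the transition state but short enough for substantial pyramidalisation at C4.

The optimised saddle point has a C4-C9 separation of 2.29 Å at the saddle, set against C4-C9 at 1.53 Å in the path's last minimum. The blind guess of 2.05 Å for C4-C9 at the transition state is 0.24 Å shorter than the calculated value. The bond orders are of Wiberg's kind, taken from GFN2-xTB. This same structure carries a C4-C9 bond order of 0.28 in the transition state and a C4-O7 bond order of 1.65.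

The energies remain. For these, gas-phase free energy (298 K and 1 atm, low modes treated after Grimme) is meant, measured from the minimum on the reactant side; at the reactant end the molecules lie together as one complex. Both energies and geometries stem from OrbMol v2, which is a neural network potential. The potential stands in for ωB97M-V in def2-TZVPD. A small network trained on similar steps at the potential's target DFT level corrected each electronic energy. The climb comes out as a 6.9 kcal/mol barrier. The blind forecast of 11.0 kcal/mol for the barrier lies 4.1 kcal/mol over the calculated value. The two sides of the step are separated by a -8.8 kcal/mol reaction energy from the first minimum to the last, with the products together as one complex. One arrangement and conformer of the partners was followed, and a lower one may exist. Not drawn is a hydrogen bond at the saddle point and at the end, from a hydroxyl hydrogen of the methanol to O7. The correction enters the electronic energy only, and the thermal terms are the potential's own.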